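`[H]/N=[C:6](/C(N)=O)[NH:3][C:7](O)=[O:9]`

Which bonds change in the step below, and how high is its barrier? The bonds change in a ring of four reacting atoms at the saddle point, N3, C6, O9 and C7, and the step as drawn is `[H]/N=[C:6](/C(N)=O)[NH:3][C:7](O)=[O:9]>>[H]/N=[C:6](/C(N)=O)[O:9]/[C:7](O)=[N:3]/[H]`. The class of this step gathers steps that start from one molecule, drawn from two public data sets and recomputed at one level, in each of which, as here, a carbon-oxygen bond forms, a carbon-nitrogen bond breaks, a carbon-nitrogen single bond becomes a double bond and a carbon-oxygen double bond becomes a single bond. In the steps of one class the same bonds change and the same ones share an atom; the members have at most 10 non-hydrogen atoms. The reactant is a carbamic acid on a nitrogen, N3, that bears one hydrogen and links C7 to C6. C7 is the acid carbon: it bears a hydroxyl group and a double bond to O9. C6 is an imine carbon: it has a double bond to a second nitrogen, which bears one hydrogen, and a single bond to the carbon of a primary carboxamide group, and N3 is its third neighbour. O9 is the carbonyl oxygen of the acid, and C7 is its only neighbour. In the step, C6-O9 forms and N3-C6 breaks, which gives C6 a new neighbour in place of N3. C7-O9 drops to a single bond, and N3-C7 rises to a double bond. What is new in the product is an oxygen bridge: O9 now joins C6 to C7, and N3 is an imine nitrogen on C7 alone, bearing one hydrogen. In this class one molecule passes through the saddle point; its barriers here are measured from the minimum at the reactant end of the path, at B3LYP-D3(BJ)/def2-SVP, on that level's own geometries and harmonic frequencies, the gas ideal at 1 atm, 298.15 K. The Gibbs free energy of activation is the electronic barrier plus the changes in zero-point energy and thermal enthalpy, plus the entropy term, which is minus the temperature times the change in entropy. In free energy the barrier of this step reads 63.6 kcal/mol, in electronic energy 66.0 kcal/mol: they differ by the correction, -2.4 kcal/mol. 111 steps counted for the class: a median correction of -2.3 kcal/mol, four in five between -3.1 kcal/mol and -1.1 kcal/mol; this step's correction lies inside that range. The rule to carry over: electronic barrier less 2.3 kcal/mol gives the barrier in free energy, within 1.2 kcal/mol for at least four in five counted steps. For this step the median correction gives 63.7 kcal/mol, the computed barrier 63.6 kcal/mol: a gap of 0.1 kcal/mol, inside the margin.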